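Here is what the forecaster saw: `BrC1(Br)C[C:1](=[S:4])C1.Clc1ccc([C:3](=[O:8])[O:10][OH:7])cc1>>BrC1(Br)C[C:1](=[S:4]=[O:7])C1.Clc1ccc([C:3]([OH:8])=[O:10])cc1`. The forecaster reasoned that S4 would be the nucleophilic end of the carbon-sulfur double bond and that it would attack O7 of the peroxide.

The step drawn here, read from left to right, is an oxidation of a thiocarbonyl compound at sulfur to a sulfine (a thiocarbonyl oxide) by a peracid. Partner A is `[S:4]=[C:1]1CC(Br)(Br)C1`, which bears C1 and S4, and partner B is `[O:8]=[C:3]([O:10][OH:7])c1ccc(Cl)cc1`, which bears H7, C3, O7, O8 and O10.

Now I read the drawing myself. S4-O7 forms. O7-O10 breaks. O7-H7 breaks and H7-O8 forms. The proton leaves O7 and lands on O8. The ring of partner A has four atoms, and both bromines stand on a single carbon of it. Partner B carries a chlorine on its benzene ring. That is all I take from the structures.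

Then I go back to the forecaster's estimate. The forecaster expected thiocarbonyl sulfur to be a strong nucleophile, which should keep the barrier low. It reasoned that the two bromines would pull electron density out of the ring and leave the sulfur somewhat less nucleophilic. It expected the chlorine to make the peroxide oxygen more electrophilic. It thought that two molecules combining would lose translational and rotational freedom and that this would raise the free energy. It concluded that these effects would balance, and it guessed one value for the barrier. It reasoned that O7-O10 should be stretched at the transition state and that S4-O7 should still be long next to a sulfine bond. The forecaster guessed one length for each of these bonds. It judged that the transition state would be central, neither reactant-like nor product-like.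

Now the calculation, one question at a time. Is there a saddle point joining both sides? The transition state carries a single imaginary frequency of 346i cm-1. The path has a single stage. What moves in that mode? I find that of the stretching of the four forming and breaking bonds in the imaginary mode, S4-O7 makes up 52%, and of the stretching of the four forming and breaking bonds in the imaginary mode, O7-O10 makes up 45%.

I take the forming bond now. Its destination is an S4-O7 distance of 1.52 Å at the product end of the path. The optimised structure has an S4-O7 distance of 2.12 Å at the transition state. The forecast of 2.02 Å for S4-O7 was 0.10 Å too short, which counts as a hit.

Next I look at the peroxide link. It begins with an O7-O10 distance of 1.42 Å at the reactant end of the path. The saddle point holds an O7-O10 distance of 1.85 Å at the transition state. On this bond, the forecast of 1.88 Å for O7-O10 was 0.03 Å too long, which counts as a hit.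

What about the proton? It starts with an O7-H7 distance of 1.00 Å at the reactant end of the path. I look at its two contacts at the saddle point: O7-H7 at the transition state, 1.01 Å, is shorter than H7-O8, 1.65 Å. Along the path H7-O8 and O7-H7 change together.

Now I need an energy. Energies are given in free energy (harmonic, 1 M) at ωB97M-V/def2-TZVP//B3LYP-D3(BJ)/def2-SVP in the gas phase and a barrier is counted from the separated molecules, unless something else is named. I ask how high the saddle point stands, and I begin with a 6.8 kcal/mol barrier in electronic energy above the separated molecules at B3LYP-D3(BJ)/def2-SVP in the gas phase. With the saddle point and the minima on both sides kept as optimised at B3LYP-D3(BJ)/def2-SVP, the barrier in free energy (harmonic, 1 M) above the separated molecules in the gas phase comes to 14.6 kcal/mol at B3LYP-D3(BJ)/def2-SVP, 15.2 kcal/mol at B3LYP-D3(BJ)/6-31G(d), 28.9 kcal/mol at M06-2X/6-31G(d), 25.0 kcal/mol at ωB97X-D/def2-SVP and 24.9 kcal/mol at ωB97M-V/def2-TZVP. The blind forecast of 19.0 kcal/mol for the barrier in free energy (harmonic, 1 M) above the separated molecules at ωB97M-V/def2-TZVP//B3LYP-D3(BJ)/def2-SVP in the gas phase was 5.9 kcal/mol too low.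

Where does that climb go? I split the saddle point into its two distorted partners. The electronic distortion energy of partner A at B3LYP-D3(BJ)/def2-SVP in the gas phase, 0.4 kcal/mol, is smaller than that of partner B, 27.9 kcal/mol. Set against that stands an electronic interaction energy of -21.6 kcal/mol between the two distorted partners at the transition state at B3LYP-D3(BJ)/def2-SVP in the gas phase. Which frontier pair lies closer? The gap from the HOMO of partner A to the LUMO of partner B at B3LYP-D3(BJ)/def2-SVP, 4.3 eV, is smaller than the gap from the HOMO of partner B to the LUMO of partner A at B3LYP-D3(BJ)/def2-SVP, 4.8 eV. Past the saddle point, the step ends with a reaction energy of -46.1 kcal/mol in free energy (harmonic, 1 M) between the separate, relaxed molecules of the two sides at ωB97M-V/def2-TZVP//B3LYP-D3(BJ)/def2-SVP in the gas phase.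

The last question is how far each bond has come. By bond order is meant the Wiberg bond order in the IAO basis, at B3LYP-D3(BJ)/def2-SVP. The saddle point shows S4-O7 with a bond order of 0.48 at the transition state and O7-O10 with a bond order of 0.48. The proton's old bond stands with O7-H7 with a bond order of 0.71, and its new one with H7-O8 with a bond order of 0.15. Counted between the two ends of the path, S4-O7 has covered 40% of the way to its product bond order. For the peroxide link, O7-O10 has covered 50% of the way to its product bond order. For the proton, O7-H7 has covered 7% of the way to its product bond order, and H7-O8 has covered 14% of the way to its product bond order. On average the four forming and breaking bonds stand at 28% of their change in bond order. The blind forecast that the transition state would be central does not hold: this is an early transition state.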